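Start with the drawing: `FC(F)(F)[C:2]#[N+:1][S-:4].C[C:7](C)=[CH:9]CC#N>>C[C:7]1(C)[C:2](C(F)(F)F)=[N:1][S:4][C@H:9]1CC#N`. A trifluoromethyl group sits on C2, and N1 and S4 run on from it in a row, with the formal plus on N1 and the formal minus on S4. On the alkene, C7 carries two methyl groups. C9 carries one hydrogen and a cyanomethyl chain. C2-C7 forms and S4-C9 forms, while C7-C9 drops to a single bond. The product is a five-membered ring that holds one nitrogen and one sulfur.

As drawn, from left to right, this step is a 1,3-dipolar cycloaddition of a nitrile sulfide to an alkene.

The forecaster reasoned that the step would trade two pi bonds for two sigma bonds against the cost of distorting both partners. The forecaster expected the fully substituted C7 to push the barrier up. It thought the dipole would be a high-energy partner that should add readily. From the structures one would expect the fragile dipole to end up in a stable ring with a normal carbon-nitrogen double bond and a carbon-sulfur single bond. The forecaster concluded that this change would be strongly exothermic.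

How high is the climb? From here on, what follows is electronic energy at ωB97M-V/def2-TZVP on geometries from B3LYP-D3(BJ)/def2-SVP in the gas phase wherever nothing else is named, with each barrier counted from the separated molecules. Bare electronic energy comes first, and here the calculation finds a barrier of 7.6 kcal/mol in electronic energy above the separated molecules at ωB97M-V/def2-TZVP//B3LYP-D3(BJ)/def2-SVP in the gas phase. On the height of that climb, the blind forecast of 14.0 kcal/mol for the barrier in electronic energy above the separated molecules at ωB97M-V/def2-TZVP//B3LYP-D3(BJ)/def2-SVP in the gas phase lies 6.4 kcal/mol over the calculated value.

Now for the other kinds of energy at the same saddle point, all counted from the same zero. The first correction brings a barrier of 8.7 kcal/mol in electronic energy with zero-point energy above the separated molecules at ωB97M-V/def2-TZVP//B3LYP-D3(BJ)/def2-SVP in the gas phase. Next comes a barrier of 8.1 kcal/mol in enthalpy above the separated molecules at ωB97M-V/def2-TZVP//B3LYP-D3(BJ)/def2-SVP in the gas phase. After that stands a barrier of 23.0 kcal/mol in free energy (harmonic, 1 atm) above the separated molecules at ωB97M-V/def2-TZVP//B3LYP-D3(BJ)/def2-SVP in the gas phase. A different treatment of the low modes gives a barrier of 22.7 kcal/mol in free energy (low modes after Grimme, 1 atm) above the separated molecules at ωB97M-V/def2-TZVP//B3LYP-D3(BJ)/def2-SVP in the gas phase.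

The standard state of a free energy names the reference concentration at which each dissolved species is counted, here a molar one in place of a gas at fixed pressure. On that footing the calculation has a barrier of 21.1 kcal/mol in free energy (harmonic, 1 M) above the separated molecules at ωB97M-V/def2-TZVP//B3LYP-D3(BJ)/def2-SVP in the gas phase. The low modes treated the other way give a barrier of 20.8 kcal/mol in free energy (low modes after Grimme, 1 M) above the separated molecules at ωB97M-V/def2-TZVP//B3LYP-D3(BJ)/def2-SVP in the gas phase.

Where does the count start? The separated molecules are one zero, and the complex of the two partners is the other. Counted from the complex of the two partners the barrier in electronic energy at B3LYP-D3(BJ)/def2-SVP in the gas phase is 8.3 kcal/mol higher than counted from the separated molecules. Keep basis-set superposition in mind: with a double-zeta basis, partners that sit close use each other's basis functions, so the complex and the saddle point both come out a few kcal/mol too low relative to the separated molecules. That complex is the minimum at the reactant end of the path. The calculation has a barrier of 12.9 kcal/mol in electronic energy above the complex of the two partners at ωB97M-V/def2-TZVP//B3LYP-D3(BJ)/def2-SVP in the gas phase there. A second figure for this start is a barrier of 17.3 kcal/mol in free energy (harmonic, 1 M) above the complex of the two partners at ωB97M-V/def2-TZVP//B3LYP-D3(BJ)/def2-SVP in the gas phase.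

Last, where the step leads. The step has a -61.0 kcal/mol reaction energy in electronic energy between the separate, relaxed molecules of the two sides at ωB97M-V/def2-TZVP//B3LYP-D3(BJ)/def2-SVP in the gas phase. The blind forecast of -45.0 kcal/mol for the reaction energy in electronic energy between the separate, relaxed molecules of the two sides at ωB97M-V/def2-TZVP//B3LYP-D3(BJ)/def2-SVP in the gas phase lies 16.0 kcal/mol over the calculated value. The path has a -55.7 kcal/mol reaction energy in electronic energy between the minima at the two ends of the path at ωB97M-V/def2-TZVP//B3LYP-D3(BJ)/def2-SVP in the gas phase. It also shows a -43.7 kcal/mol reaction energy in electronic energy between the minima at the two ends of the path at B3LYP-D3(BJ)/def2-SVP in the gas phase.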